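`C[C:6]#[N+:2][N-:9][C:4](c1ccco1)=[C:1](C)[CH3:5]`

The bonds to make and break are H5-C6 and H5-C5, in this reaction: `C[C:6]#[N+:2][N-:9][C:4](c1ccco1)=[C:1](C)[CH3:5]>>C/[CH:6]=[N:2]/[N:9]=[C:4](/c1ccco1)[C:1](C)=[CH2:5]`. As drawn, from left to right, this step is a [1,6] shift of hydrogen from a methyl group, cis to the dipole on the far carbon of the vinyl group, to the nitrile carbon of an N-vinyl nitrile imine, giving an azine. This shift is one of two rival steps of this nitrile imine, and this calculation does not show it to beat the other, ring closure to a 4H-pyrazole. In the reactant, C6 carries a methyl group and no hydrogen, and it is triple-bonded to N2. N2 bears the formal plus charge and its neighbour N9 bears the formal minus charge. N9 is joined to C4, which is double-bonded to C1 and also carries a five-membered furan ring, attached through the ring carbon next to the oxygen. C1 carries two methyl groups, and C5 is the one of the pair that holds H5. H5 passes from C5 to C6, which ends up with one hydrogen and its methyl group, double-bonded to N2. C5-C1 rises to a double bond, and C5 becomes a methylene end. C1-C4 drops to a single bond. C4-N9 rises to a double bond. The product carries no formal charges. The barriers told here are electronic energies, all at B3LYP-D3(BJ)/def2-SVP; no structure was relaxed in a solvent model: each such model acts on the gas-phase geometries as they are; each barrier stands above the reactant at its lowest located minimum. This step has a barrier of 20.8 kcal/mol in the gas phase and one of 20.4 kcal/mol in a conductor-like polarizable continuum model of toluene; the shift with the change of medium is -0.4 kcal/mol. Across the 99 steps counted in this class, the median of the shifts is -0.3 kcal/mol, and -0.5 kcal/mol to -0.1 kcal/mol is the span of eight in ten; this step belongs to those counted and lies within that span. Should a further step of the class come up, the estimate of the barrier in the conductor-like model of toluene is the value in the gas phase less 0.3 kcal/mol, in most cases within 0.2 kcal/mol, the span's greatest distance from the median; the margin takes up the spread of the shift: how near a continuum model comes to a real solvent is another matter; the margin of this class is larger than half of its median shift (0.2 kcal/mol against 0.3 kcal/mol): in eight of ten counted steps the barrier shifts the same way, by -0.5 kcal/mol at one end and -0.1 kcal/mol at the other, so the class gives the direction and not the size. Taking this step as the case, 20.8 kcal/mol less 0.3 kcal/mol is 20.5 kcal/mol; computed in the conductor-like model of toluene, the barrier is 20.4 kcal/mol, a distance of 0.1 kcal/mol, inside the margin; the barrier in the gas phase, left as it is, lies 0.4 kcal/mol from the value computed in the conductor-like model of toluene.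

How often such an estimate holds was counted on some computed cases of the class; for further cases it may hold less often.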